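A: On seeing the structures, the forecaster thought of a double hydrogen transfer around a closed ring of reacting atoms. The reactant is `[H]/[N:8]=[C:1](\C)C[CH:6](N)[NH2:9]` and the product is `[H]/N=C(\N)CC(C)N`.

B: Let me read the bonds off the drawing. C6-H6 breaks and C1-H6 forms. N9-H9 breaks and N8-H9 forms. The ring of reacting atoms at the transition state has six members. The methylene group between C1 and C6 changes no bond. How did the reasoning go on from there?

A: The forecaster reasoned that the two hydrogens would differ in character. It reasoned that H6 should be hydridic because C6 carries two nitrogen substituents, and that C1 should take it up as an electrophilic carbon. H9 was expected to move as a proton to a basic N8.

B: What did that mean for the height of the barrier?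

A: The forecaster argued that this push and pull should ease the transfer. It also thought that moving a hydrogen from a saturated carbon to another carbon would remain costly, and that the flexible chain would not be ideally prepared for the ring. From both considerations the forecaster inferred its value for the barrier.

B: Where along the path did it place the saddle point?

A: The forecaster assumed that double transfers of this kind should be nearly symmetric in the hydride coordinate, so it expected a central transition state. It expected C6-H6 to be somewhat shorter there than C1-H6.

B: Then the geometry comes next. Where does H6 stand on the side of C1?

A: The optimised saddle point has C1-H6 measuring 1.51 Å at the transition state, and the forecast of 1.45 Å for C1-H6 is 0.06 Å shorter than the calculated value and counts as a hit.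

B: What about the bond that H6 is leaving?

A: It starts with C6-H6 measuring 1.11 Å at the reactant end of the path. The saddle point shows C6-H6 measuring 1.74 Å at the transition state. On that distance, the forecast of 1.34 Å for C6-H6 is 0.40 Å shorter than the calculated value.

B: How does H9 sit between its two nitrogen atoms?

A: In the same structure the calculation finds N9-H9 measuring 1.07 Å and N8-H9 measuring 1.71 Å.

B: Lengths alone do not tell me how much bonding remains. Which definitions apply?

A: For what comes now, charges are IAO charges and bond orders are Wiberg bond orders in the IAO basis, at B3LYP-D3(BJ)/def2-SVP. On the hydride side, C6-H6 stands at 68% of its change in bond order at the transition state, and C1-H6 stands at 48% of its change in bond order.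

B: How does the proton side look?

A: N9-H9 stands at 19% of its change in bond order, and N8-H9 stands at 17% of its change in bond order. As for the sequence, along the path C6-H6 changes before N9-H9, while along the path N9-H9 and N8-H9 change together.

B: Does the charge on H6 move along the way?

A: The analysis assigns a charge of 0.10 e on H6 at the reactant end of the path and then a charge of -0.15 e on H6 at the transition state.

B: Is there an overall measure for the four bonds?

A: On average the four forming and breaking bonds stand at 38% of their change in bond order. Regarding the position of the saddle point, the blind forecast that the transition state would be central does not hold: this is an early transition state.

B: That leaves the energy. What is the convention?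

A: What follows is electronic energy at ωB97M-V/def2-TZVP on geometries from B3LYP-D3(BJ)/def2-SVP in the gas phase wherever nothing else is named, with each barrier counted from the minimum at the reactant end of the path. Between the two minima the calculation gives a reaction energy of -7.8 kcal/mol in electronic energy between the minima at the two ends of the path at ωB97M-V/def2-TZVP//B3LYP-D3(BJ)/def2-SVP in the gas phase.

B: How high is the climb?

A: With the geometry method itself one obtains a barrier of 53.6 kcal/mol in electronic energy above the minimum at the reactant end of the path at B3LYP-D3(BJ)/def2-SVP in the gas phase. The reference functional yields a barrier of 61.2 kcal/mol in electronic energy above the minimum at the reactant end of the path at ωB97M-V/def2-TZVP//B3LYP-D3(BJ)/def2-SVP in the gas phase. The blind forecast of 36.0 kcal/mol for the barrier in electronic energy above the minimum at the reactant end of the path at ωB97M-V/def2-TZVP//B3LYP-D3(BJ)/def2-SVP in the gas phase lies 25.2 kcal/mol under the calculated value.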